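Look at what sits on the reacting atoms in `C/[CH:7]=[CH:3]/[CH:2]=[CH2:9].O=C[C:8](Cl)=[CH2:1]>>C[C@@H:7]1[CH:3]=[CH:2][CH2:9][C@@:8](Cl)(C=O)[CH2:1]1`. What do you see on the four-carbon chain? C7 carries a methyl group, and C9 is a methylene end. And on the other molecule? C8 carries a chlorine atom and a formyl group, and its neighbour C1 is a methylene end.

Which bonds must change? C9-C8 forms and C7-C1 forms, and a six-membered ring closes in the product. C3-C7, C9-C2 and C8-C1 each drop to a single bond, and C2-C3 rises to a double bond. The step drawn here, read from left to right, is a Diels-Alder reaction. The saddle point of this step is exo, with the formyl group s-cis to the C8-C1 double bond, and its reacting atoms form a ring of six atoms.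

Where was that saddle point found? It and the minima on both sides were optimised at B3LYP-D3(BJ)/def2-SVP, and every other level you meet today is a single point on those geometries. So two questions are open for you. What barrier does each level give? And how far does each of those barriers stand from the one at the geometry's own level?

Here the level is B3LYP-D3(BJ)/def2-SVP in the gas phase, energies are told in electronic energy and a barrier is measured from the separated molecules, save where something else is named. Start from the saddle point itself: the calculation finds a 9.8 kcal/mol barrier in electronic energy above the separated molecules at B3LYP-D3(BJ)/def2-SVP in the gas phase. Change the basis set alone and you have a 13.0 kcal/mol barrier in electronic energy above the separated molecules at B3LYP-D3(BJ)/def2-TZVP//B3LYP-D3(BJ)/def2-SVP in the gas phase. Take a second functional with a basis set of its own and you meet a 15.3 kcal/mol barrier in electronic energy above the separated molecules at ωB97X-D/6-311+G(d,p)//B3LYP-D3(BJ)/def2-SVP in the gas phase. Keep that second functional, change the basis set once more, and you arrive at a 17.4 kcal/mol barrier in electronic energy above the separated molecules at ωB97X-D/def2-TZVP//B3LYP-D3(BJ)/def2-SVP in the gas phase.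

Now the two ends of the step. How does the product stand against the separate starting molecules? Begin again with the geometry's own level, which has a -45.5 kcal/mol reaction energy in electronic energy between the separate, relaxed molecules of the two sides at B3LYP-D3(BJ)/def2-SVP in the gas phase. The change of basis set brings a -38.1 kcal/mol reaction energy in electronic energy between the separate, relaxed molecules of the two sides at B3LYP-D3(BJ)/def2-TZVP//B3LYP-D3(BJ)/def2-SVP in the gas phase. With the second functional you read a -48.2 kcal/mol reaction energy in electronic energy between the separate, relaxed molecules of the two sides at ωB97X-D/6-311+G(d,p)//B3LYP-D3(BJ)/def2-SVP in the gas phase. Its other basis set brings a -45.4 kcal/mol reaction energy in electronic energy between the separate, relaxed molecules of the two sides at ωB97X-D/def2-TZVP//B3LYP-D3(BJ)/def2-SVP in the gas phase.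

Back to the barrier, then, and to the second question, in the same order. Take the change of basis set: going from B3LYP-D3(BJ)/def2-SVP to B3LYP-D3(BJ)/def2-TZVP//B3LYP-D3(BJ)/def2-SVP, in electronic energy in the gas phase, raises the barrier, counted from the separated molecules, by 3.2 kcal/mol. What about the second functional? Here, going from B3LYP-D3(BJ)/def2-SVP to ωB97X-D/6-311+G(d,p)//B3LYP-D3(BJ)/def2-SVP, in electronic energy in the gas phase, raises the barrier, counted from the separated molecules, by 5.5 kcal/mol. And for the remaining level, going from B3LYP-D3(BJ)/def2-SVP to ωB97X-D/def2-TZVP//B3LYP-D3(BJ)/def2-SVP, in electronic energy in the gas phase, raises the barrier, counted from the separated molecules, by 7.6 kcal/mol.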